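`CC(=O)O[C@@H:1](C)[C:6](=O)[CH:7]=[N+:9]=[N-:2]>>CC(=O)O[C@@H:1](C)[CH:7]=[C:6]=O.[N:9]#[N:2]`

`C[C@@H:1](C1OCCO1)[C:6](=O)[CH:7]=[N+:9]=[N-:2]>>C[C@@H:1](C1OCCO1)[CH:7]=[C:6]=O.[N:9]#[N:2]`

As drawn, from left to right, either reaction is a Wolff rearrangement.

What stays the same in the acetoxy member and the 1,3-dioxolan-2-yl member is the reacting chain: a diazo ketone in which the carbonyl carbon C6 stands between C1 and the diazo carbon C7, and C7 bears one hydrogen and the nitrogen pair N9 and N2. C1 is a stereocentre in each molecule and carries a hydrogen and a methyl group in each. In both reactions C1-C7 forms, while C1-C6 and C7-N9 break. C6-C7 rises to a double bond, and N9-N2 to a triple bond. The one group that is changed sits on C1, an atom that gains one bond and loses another. In the acetoxy member it is an acetate ester group, joined to C1 through its single-bonded oxygen. In the 1,3-dioxolan-2-yl member it is a cyclic acetal, joined to C1 through the ring carbon between the two oxygens. The ring of that group holds five atoms, two of them oxygen. Each reaction yields two products: dinitrogen, made up of N9 and N2, and a ketene in which C7 is joined to C1 and doubly bonded to C6, and C6 is doubly bonded to its oxygen. The changed group stays on C1 in the ketene.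

The barriers are told at B3LYP-D3(BJ)/def2-SVP, in the gas phase, all of them; both kinds of energy are asked on one set of geometries, optimised at B3LYP-D3(BJ)/def2-SVP, with the harmonic frequencies from there; two barriers that lie 1.0 kcal/mol or less apart count as too close to call; both members' barriers are counted from the reactant at its lowest located minimum; the zero-point-corrected energy is the electronic energy plus the zero-point energy of the harmonic vibrations.

For the acetoxy member the barrier in electronic energy is 49.4 kcal/mol, for the 1,3-dioxolan-2-yl member it is 43.2 kcal/mol; the gap is 6.2 kcal/mol, and the lower barrier is the 1,3-dioxolan-2-yl member's.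

In the zero-point-corrected energy, the acetoxy member has a barrier of 45.2 kcal/mol and the 1,3-dioxolan-2-yl member one of 39.4 kcal/mol, a gap of 5.8 kcal/mol with the 1,3-dioxolan-2-yl member as the lower.

From electronic energy to the zero-point-corrected energy the acetoxy member's barrier moves by -4.2 kcal/mol and the 1,3-dioxolan-2-yl member's by -3.8 kcal/mol; taken as the 1,3-dioxolan-2-yl member's barrier less the acetoxy member's, the gap is -6.2 kcal/mol in electronic energy and -5.8 kcal/mol in the zero-point-corrected energy, a move of 0.4 kcal/mol.

Over 135 counted pairs, made of 108 reactions of this class, by size, the median move is 3.7 kcal/mol for a barrier and 0.2 kcal/mol for a gap, and eight gaps of ten move by 0.4 kcal/mol or less; 64 of the pairs have a gap that is called in electronic energy: in the zero-point-corrected energy the order is kept in 54 of these, turned round in none and too close to call in 10; this pair is among those counted.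

Turning to a further pair of the class, the gap in the zero-point-corrected energy is estimated as the gap in electronic energy, plus or minus 0.4 kcal/mol in eight cases of ten; a single barrier is another matter: its median move, 3.7 kcal/mol, is at least twice the gap's, 0.2 kcal/mol; how true the harmonic treatment is lies outside these numbers.

With 0.4 kcal/mol, the move of this pair's gap lies within the 0.4 kcal/mol that eight of ten keep; and the order stands: the lower barrier is the 1,3-dioxolan-2-yl member's in electronic energy and in the zero-point-corrected energy.

How often such an estimate holds was counted on some computed cases of the class; for further cases it may hold less often.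

B3LYP-D3(BJ)/def2-SVP puts the electronic barriers too high: on the same geometries ωB97M-V/def2-TZVP gives 39.7 kcal/mol for the acetoxy member and 31.6 kcal/mol for the 1,3-dioxolan-2-yl member.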